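The forecaster could see the two drawn structures, the list of bonds that change, and the level and medium for which a number was wanted. It could see no energy, no distance and no bond order from the calculation.

The starting material is the open chain `C[C:8](C)=[C:2](O)/[CH:6]=[CH:4]/N`. C8 carries two methyl groups and is drawn with a double bond to C2, which bears the hydroxy group. C2 is joined by a single bond to C6, and C6 is drawn with a double bond to C4, the carbon that bears the amino group. The product is `C[C:8]1(C)[C:2](O)=[CH:6][CH:4]1N`, a ring of four carbons. To get there, C8-C4 forms as a new bond between the two ends of the chain. C2-C8 drops to a single bond, C6-C4 drops to a single bond, and C2-C6 rises to a double bond. No bond of the chain is cut.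

The forecaster reasoned that trading an open conjugated chain for a small ring should cost energy. It reasoned that a closure which costs energy should have a transition state that looks like the ring, so it expected a late saddle point. On the barrier, the forecaster thought that the two methyl groups on C8 would make it cheaper to bring C8 toward C4. It reasoned that the hydroxy and amino groups would loosen the hold of the chain ends on their double bonds and would ease the twist needed for closure. The forecaster judged that the two ends would offer each other no useful difference in charge, and that they would not repel each other either. From this it expected a barrier somewhat under that of the unsubstituted closure. For the new bond, the forecaster pictured the chain ends still apart at the saddle point, and it expected the late character to pull them to the close end of the usual range.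

Now to what the calculation gives for the geometry. The four reacting carbons form a ring of four atoms at the saddle point, and the path runs in one stage. The saddle point has a single imaginary frequency of 321i cm-1. It shows a C8-C4 distance of 2.21 Å at the transition state, and the finished ring has a C8-C4 distance of 1.61 Å at the product end of the path.

How far has the bonding moved at that point? A word on definitions: charges are IAO charges and bond orders are Wiberg bond orders in the IAO basis, at B3LYP-D3(BJ)/def2-SVP. The calculation gives a C8-C4 bond order of 0.45 at the transition state, and C8-C4 has covered 47% of the way to its product bond order. Along the old chain it gives a C2-C8 bond order of 1.23, a C2-C6 bond order of 1.52 and a C6-C4 bond order of 1.23. As for charge on the two ends, the calculation finds C8 with a charge of -0.05 e at the reactant end of the path and C4 with a charge of 0.00 e. At the saddle point it finds C8 with a charge of -0.06 e at the transition state and C4 with a charge of 0.02 e.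

How high is the climb? On conventions, what follows is electronic energy at M06-2X/def2-TZVP on geometries from B3LYP-D3(BJ)/def2-SVP in the gas phase wherever nothing else is named, with each barrier counted from the minimum at the reactant end of the path. The calculation gives a 36.2 kcal/mol barrier in electronic energy above the minimum at the reactant end of the path at M06-2X/def2-TZVP//B3LYP-D3(BJ)/def2-SVP in the gas phase. For the methods side by side, on this one geometry the barrier in electronic energy above the minimum at the reactant end of the path in the gas phase comes to 33.7 kcal/mol at B3LYP-D3(BJ)/def2-SVP, 34.9 kcal/mol at ωB97M-V/def2-TZVP and 36.2 kcal/mol at M06-2X/def2-TZVP. The ring closure comes with a reaction energy of 9.4 kcal/mol in electronic energy between the minima at the two ends of the path at M06-2X/def2-TZVP//B3LYP-D3(BJ)/def2-SVP in the gas phase.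

On the barrier: the blind forecast of 38.0 kcal/mol for the barrier in electronic energy above the minimum at the reactant end of the path at M06-2X/def2-TZVP//B3LYP-D3(BJ)/def2-SVP in the gas phase came out 1.8 kcal/mol too high, which counts as a hit. On the new bond: the blind forecast of 2.15 Å for C8-C4 at the transition state came out 0.06 Å too short, which counts as a hit. On the position of the saddle point: the blind forecast that the transition state would be late does not hold: the saddle point is central.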